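The forecaster had the two drawn molecules, the list of bonds that change, and the method to be used. It had no geometry, no energy and no charge from the calculation. What the drawings show is plain enough. As for the names used below, partner A is `[NH2:5][NH2:4]`, which bears N4, N5, H5 and H4, and partner B is `[H]/[N:1]=[C:2](/C)C(C)C`, which bears N1 and C2. In partner B the carbon C2 carries a methyl group and an isopropyl group and is doubly bonded to N1. Partner A has two nitrogens joined by a single bond, each bearing hydrogens. One hydrogen goes from each nitrogen of partner A to one end of the double bond of partner B. C2-H4 forms and N1-H5 forms, while N4-H4 breaks and N5-H5 breaks. The products are the primary amine `CC(C)[CH:2](C)[NH2:1]` and `[H]/[N:5]=[N:4]/[H]`. The reacting atoms N4, H4, C2, N1, H5 and N5 form a ring of six atoms at the transition state.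

From this the forecaster reasoned toward a barrier. It thought that the cost of taking two hydrogens off partner A would be paid back in like amount by saturating partner B. The forecaster judged the methyl and isopropyl groups on C2 to be mildly electron-releasing, so that C2 would be a poorer taker of hydrogen. It expected the isopropyl group to get in the way of the ring as well. The forecaster argued that two robust bonds from nitrogen to hydrogen would have to stretch at once. It reasoned further that one of the two hydrogens would be received by a carbon, which should add to the cost. All of this should push the barrier up.

On the look of the saddle point, the forecaster reasoned that a reaction close to balance in energy should have its transition state at the midpoint. The new bond to carbon was expected to be still stretched there. The forecaster thought that the transfer to N1 would run a little in front of the transfer to C2, so that N5-H5 should be moderately elongated.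

Now to the calculation, geometry to begin with. The optimised saddle point has a C2-H4 distance of 1.48 Å at the transition state, against a C2-H4 distance of 1.12 Å at the product end of the path. On this distance, the blind forecast of 1.45 Å for C2-H4 at the transition state is 0.03 Å shorter than the calculated value and counts as a hit. The hydrogen bound for nitrogen is the next to look at. Starting from an N5-H5 distance of 1.02 Å at the reactant end of the path, this bond reaches an N5-H5 distance of 1.48 Å at the transition state. The forecast of 1.20 Å for N5-H5 is 0.28 Å shorter than the calculated value. The other two bonds to hydrogen complete the ring, and N4-H4 at the transition state, 1.21 Å, is longer than N1-H5, 1.14 Å.

How far has each bond come by then? A word on the bookkeeping is needed here: charges are IAO charges and bond orders are Wiberg bond orders in the IAO basis, at B3LYP-D3(BJ)/def2-SVP. On the carbon side, C2-H4 has made 35% of its change in bond order at the transition state, and N4-H4 has made 37% of its change in bond order. On the nitrogen side, N1-H5 has made 69% of its change in bond order, and N5-H5 has made 70% of its change in bond order. Over the whole ring, the four forming and breaking bonds have made 53% of their change in bond order on average. The computed path also carries a synchronicity of 0.79 at the transition state, and the path runs in one stage. Regarding where the saddle point lies between the two ends, the blind forecast that the transition state would be central holds: this is a central transition state.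

That leaves the energies, and their convention comes with them: barriers are counted from the complex of the two partners; unless something else is named they are given in electronic energy, in the gas phase, at ωB97M-V/def2-TZVP//B3LYP-D3(BJ)/def2-SVP. Between start and finish the calculation finds a reaction energy of 8.0 kcal/mol in electronic energy between the minima at the two ends of the path at ωB97M-V/def2-TZVP//B3LYP-D3(BJ)/def2-SVP in the gas phase. At this level, and between these minima, the reaction is more uphill than the near balance that the forecaster expected. A breakdown of the climb into the two molecules is also available, and the 57.0 kcal/mol of electronic energy to distort partner A, the 14.6 kcal/mol of electronic energy to distort partner B and the electronic interaction energy of -47.7 kcal/mol between them add up to the barrier of 23.9 kcal/mol in electronic energy above the separated molecules at B3LYP-D3(BJ)/def2-SVP in the gas phase. The height of the saddle point itself comes out as a barrier of 43.3 kcal/mol in electronic energy above the complex of the two partners at ωB97M-V/def2-TZVP//B3LYP-D3(BJ)/def2-SVP in the gas phase. For that height, the blind forecast of 36.0 kcal/mol for the barrier in electronic energy above the complex of the two partners at ωB97M-V/def2-TZVP//B3LYP-D3(BJ)/def2-SVP in the gas phase lies 7.3 kcal/mol under the calculated value.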